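Here is the cation we are looking at today, with its reacting atoms labelled: `CC(C)(C)[C:5]([CH+][C:8](C)=[CH2:6])=[CH2:9]>>CC(C)(C)[C:5]1=C[C+:8](C)[CH2:6][CH2:9]1`. What sits on those atoms? Start at the left of the drawing. C5 carries a tert-butyl group, and a double bond joins it to C9, a methylene end with nothing else on it. Next to C5 stands the central carbon, which has no label, bears one hydrogen and holds the formal positive charge. On its other side you find C8, which carries a methyl group and is joined by a double bond to C6, the second methylene end. So the two carbons flanking the charge each bear one alkyl group, and the two outer carbons, C6 and C9, bear hydrogens alone.

The step drawn here, read from left to right, is a 4 pi electrocyclic ring closure of a pentadienyl cation.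

What happens to the bonds, then? Follow the two methylene ends. In the reactant, C6 and C9 are the two ends of a chain of five carbons, and C6-C9 forms as the new bond. That is the one new bond of the step, and no bond on the drawing breaks outright. What becomes of the two double bonds you have just met? C6-C8 drops to a single bond, and C5-C9 drops to a single bond.

Now read the right-hand side of the arrow. Count the atoms of the product's ring: five carbons. Going round it, you meet C5, the central carbon, C8, C6 and C9. Where is the double bond of the product? It runs from C5 to the central carbon. And the positive charge? As drawn, it now stands on C8, the carbon with the methyl group. The tert-butyl group stays on C5, and the methyl group stays on C8. Each atom of the new bond has one of these substituted carbons as its neighbour: C6 sits next to C8 with its methyl group, and C9 sits next to C5 with its tert-butyl group.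

At B3LYP-D3(BJ)/def2-SVP in the gas phase: electronic energies, counted from the minimum at the reactant end of the path; a bond's progress is the share made of its change in Wiberg bond order between the path's two ends. The step has a barrier of 1.7 kcal/mol and a reaction energy of -41.1 kcal/mol. The saddle point in numbers: C6-C9 2.50 Å (bond order 0.28). There the forming bond has come 17% of its way; in its class, 180 steps computed alike, the median is 29% and eight of ten lie between 21% and 43%: this step lies under the lower end of that span. Of these steps the half with a reaction energy of -21.1 kcal/mol or under has its saddle points at a median of 25%, the other half at 38%: in this class the bonds have come less far at the saddle points of the more downhill steps; this step is of the more downhill half. From class to class: of the 154 classes computed alike, the third whose median reaction energies are the most downhill (-108.0 kcal/mol to -35.0 kcal/mol) has its classes' saddle points at a median of 26%, the middle third 39%, the third at the uphill end (-10.0 kcal/mol to +38.3 kcal/mol) 51%; this step's class, at -21.1 kcal/mol, is of the middle third; for related steps textbooks know this direction, the more downhill the earlier the saddle point, as the Hammond postulate. Eight of ten or more of the steps of this step's class keep within 14 points of its median; allow for as much on a next step of the class; less far the more downhill that next step is.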